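Bonds to make and break in `FC(F)[C:1]1=[CH:2][CH2:9]C[CH2:7]1>>FC(F)[C:1]1=[CH:7]C[CH:9]=[CH:2]1.[H][H]`: H9-H7 forms, H9-C9 breaks, C7-H7 breaks. One bond forms and two break. The remaining changes are in the carbon skeleton: C9-C2 rises to a double bond, C1-C7 rises to a double bond, C2-C1 drops to a single bond.

Note to self: walk the ring by its labels. The reactant `FC(F)[C:1]1=[CH:2][CH2:9]C[CH2:7]1` is a cyclopentene, a five-membered ring of carbons: C1, C2, C9, an unlabelled methylene, C7, and back to C1. C1 carries the difluoromethyl group and no hydrogen. C2 carries one hydrogen and is doubly bonded to C1. C9 and C7 are both ring methylenes with two hydrogens each, and they stand on either side of the alkene: C9 is bonded to C2, C7 is bonded to C1. So the two departing hydrogens sit at the two ends of the four-carbon run C7, C1, C2, C9. H7 comes from C7 and H9 comes from C9, one hydrogen from each carbon, and the pair leaves as dihydrogen, `[H][H]`. Each of those carbons keeps its other hydrogen.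

The organic product `FC(F)[C:1]1=[CH:7]C[CH:9]=[CH:2]1` is a cyclopentadiene with the same five ring atoms. Its double bonds are C1-C7 and C9-C2, and C2-C1 is the single bond between them. C1 is doubly bonded in both structures, to C2 in the reactant and to C7 in the product. The unlabelled methylene between C7 and C9 keeps both its hydrogens and appears in no listed bond change. The difluoromethyl group stays on C1 throughout. No atom carries a formal charge on either side. All six changes belong to the same step, with one saddle point between the two ends.

How high is that saddle point?

Each number in a solvent rests on single points at the gas-phase geometries, in electronic energy at B3LYP-D3(BJ)/def2-SVP, and is set against the gas phase; the barrier is counted from the minimum at the reactant end of the path; up to 0.5 kcal/mol counts as about the same. The calculation gives this loss of dihydrogen a barrier of 62.4 kcal/mol in the gas phase. The conductor-like model lowers the barrier by 0.7 kcal/mol in acetonitrile and lowers it by 0.4 kcal/mol in toluene: the second counts as about the same as in the gas phase. SMD lowers the barrier by 0.5 kcal/mol in acetonitrile and leaves it unchanged to the tenth of a kcal/mol in toluene: both count as about the same as in the gas phase. Which of the two continuum models is used, the conductor-like one or SMD, moves the barrier by no more than 0.5 kcal/mol for either solvent. The charges are IAO charges. The named atoms are the ring carbons C1, C2, C7 and C9 and the departing hydrogens H7 and H9: at them H9-H7 forms, H9-C9 and C7-H7 break, C9-C2 and C1-C7 each rise to a double bond, and C2-C1 drops to a single bond. The named atoms bear 0.37 e less charge, whatever its sign, at the transition state than at the reactant end of the path. In every 100 steps computed alike whose named atoms bear over 0.10 e less charge, signs aside, at the transition state, acetonitrile in the conductor-like model lowers the barrier in 31, raises it in 33 and leaves it about the same in 36: this step belongs to the 31 with the lower barrier; in SMD acetonitrile leaves this step's barrier about the same.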